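The reactant `C[C@@]1(CO)[CH2:3][NH:2]1` is a three-membered ring made of one nitrogen and two carbons. The nitrogen N2 carries one hydrogen. One ring carbon is quaternary and bears a methyl group and a hydroxymethyl group. The other ring carbon, C3, is a methylene and is bonded directly to N2. In the product `C[C@@]1(CO)[CH-:3][NH2+:2]1` the ring is still closed, N2 holds two hydrogens and a formal positive charge, and C3 keeps one hydrogen and a formal negative charge. The labelled equation is `C[C@]1(CO)[NH:2][CH2:3]1>>C[C@]1(CO)[NH2+:2][CH-:3]1`. Two bonds change. C3-H3 breaks. N2-H3 forms. H3 passes between two atoms that are themselves bonded, so the reacting atoms close a ring of three in the transition state.

From the structures alone, a forecaster expected a costly step. The forecaster reasoned that no outside acid or base helps the hydrogen across. It reasoned that a hydrogen bridging two directly bonded atoms would have poor overlap with both of them. The forecaster judged that the methyl and hydroxymethyl groups could not stabilise a negative charge on C3 by conjugation. It thought that the charge-separated product would lie high above the neutral ring in the gas phase, so the transition state should come late. The forecaster expected C3-H3 to change before N2-H3. The forecaster also expected a single stage, since it thought that nothing could hold a free hydrogen between the two centres. The forecaster weighed the geometric cost against the help that a cationic nitrogen might give the neighbouring carbanion, and it guessed the barrier on that balance.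

Two conventions are needed for the walk along the path. For the energies, unless something else is named, an energy here is an electronic energy at B3LYP-D3(BJ)/def2-SVP in the gas phase, and a barrier is counted from the minimum at the reactant end of the path. For the bonds, the bond orders are of Wiberg's kind, in the IAO basis.

The place to look is H3 and its two distances, one to the carbon it leaves and one to the nitrogen it joins. In the middle of the transfer, at 50% of the stretch of the path in which the bonds change the electronic energy at B3LYP-D3(BJ)/def2-SVP in the gas phase is 72.4 kcal/mol above the minimum at the reactant end of the path, with N2-H3 at 1.19 Å (bond order 0.50), C3-H3 at 1.38 Å (0.40). Where does the top of the path lie from here? The calculation finds that the transition state comes at 55% of the stretch of the path in which the bonds change. On the position of that summit, the blind forecast that the transition state would be late holds: judged by how far the bond changes have come, the transition state is late.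

How high is it? The calculation gives a barrier of 72.5 kcal/mol in electronic energy above the minimum at the reactant end of the path at B3LYP-D3(BJ)/def2-SVP in the gas phase. A single-point energy on the same geometries gives a barrier of 70.3 kcal/mol in electronic energy above the minimum at the reactant end of the path at ωB97M-V/def2-TZVP//B3LYP-D3(BJ)/def2-SVP in the gas phase. On the height, the blind forecast of 65.0 kcal/mol for the barrier in electronic energy above the minimum at the reactant end of the path at B3LYP-D3(BJ)/def2-SVP in the gas phase came out 7.5 kcal/mol too low.

Beyond the summit the thing to watch is how the energy stands once H3 sits close to nitrogen. On the product side, at 75% of the stretch of the path in which the bonds change the electronic energy at B3LYP-D3(BJ)/def2-SVP in the gas phase is 71.1 kcal/mol above the minimum at the reactant end of the path, with N2-H3 at 1.05 Å (bond order 0.74), C3-H3 at 1.63 Å (0.16).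

Two questions remain about the manner of the transfer. For the midpoints of the two changes, C3-H3 reaches half of its change at 45% of the stretch of the path in which the bonds change, and N2-H3 reaches half of its change at 46% of that stretch. On the sequence, the blind forecast that C3-H3 would change before N2-H3 along the path stays open: the calculation does not settle it. On the shape of the path, the forecast that the path would run in one stage holds: along the path the bonds change in one stage.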